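Here are the bonds to make and break in `[H]/[N:1]=[CH:5]/[CH:7]1O[C:3]1(C)[CH2:4]C>>C/[CH:4]=[C:3](/C)O/[CH:7]=[CH:5]\[NH2:1]`: you make N1-H4, and you break C4-H4 and C3-C7. What is called its class here: steps of two public data sets, computed anew, whose bonds form, break and change in order between the same elements and in the same pattern as this one's. What is the reactant? It is an epoxide: C3, C7 and one oxygen make a three-membered ring. C7 bears one hydrogen and the imine carbon C5. C5 bears one hydrogen and is doubly bonded to N1, and N1 carries one hydrogen beyond the one it receives. C3 bears a methyl group and C4, which makes an ethyl group on that ring carbon: C4 carries a methyl group and two hydrogens, and one of those two is H4. Which hydrogen changes its partner? H4, from C4 to N1. Where does the ring open? At C3-C7, the one carbon-carbon bond of the epoxide ring. The oxygen stays bonded to both C3 and C7, and neither of its two bonds stands among those that change. At the saddle point the reacting atoms form a ring of six atoms: N1, C5, C7, C3, C4 and H4. What is new in the product? C3-C4 rises to a double bond, C7-C5 rises to a double bond, and N1-C5 drops to a single bond. The three-membered ring is gone: the oxygen now links C3 and C7 in an open chain, as an ether between two carbon-carbon double bonds, and N1 bears two hydrogens as an amino group. Geometries from B3LYP-D3(BJ)/def2-SVP; on them electronic energies in the gas phase, barriers from the minimum at the reactant end of the path. +1.5 kcal/mol: by so much this step's barrier moves from M06-2X/def2-TZVP, 39.4 kcal/mol, to ωB97M-V/def2-TZVP, 40.9 kcal/mol. Over 41 steps of the class, computed alike, that change has a median of +1.7 kcal/mol; its middle eight tenths run from +0.6 kcal/mol to +2.3 kcal/mol: this step lies inside that span. In eight of ten or more of these steps the class's median, added to the barrier at M06-2X/def2-TZVP, gave the barrier at ωB97M-V/def2-TZVP to within 1.1 kcal/mol: on a next step of the class computed alike allow for that much. On this step itself 39.4 kcal/mol with the median added gives 41.1 kcal/mol, 0.2 kcal/mol from the 40.9 kcal/mol at ωB97M-V/def2-TZVP: within that allowance; taken as it is, the barrier at M06-2X/def2-TZVP misses that at ωB97M-V/def2-TZVP by 1.5 kcal/mol; this step is one of the 41 steps counted.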